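Which groups sit at the atoms that will react? The ring of `CC(=O)O[c:3]1nc[cH:8][n:5][n:1]1` has six atoms, three of them nitrogen. C3 carries an acetoxy group and is bonded to N1. C8 carries a hydrogen and is bonded to N5. N1 and N5 are bonded to each other, so the two carbons are bridged by a nitrogen pair on one side of the ring.

The partner `COC(=O)C[C:4]#[CH:7]` has a carbon-carbon triple bond with two different ends. C7 is the terminal carbon and carries a hydrogen. C4 carries a methylene group, and that methylene carries the methyl ester group.

What do the two ends of the step look like? On the product side stand `COC(=O)C[c:4]1[c:3](OC(C)=O)nc[cH:8][cH:7]1` and `[N:5]#[N:1]`. The new ring has six atoms, one of them nitrogen. C3 keeps its acetoxy group and C4 keeps its ester-bearing methylene group. The two carbons of the partner are now part of the ring. Two bonds form, C3-C4 and C8-C7, and two break, C3-N1 and N5-C8. N1 and N5 leave as dinitrogen.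

What kind of step connects these ends?

The step drawn here, read from left to right, is a Diels-Alder reaction of a triazine or pyridazine with an alkyne in which dinitrogen leaves in the same kinetic step. From the saddle point the path followed at this level leads down to the aromatic ring and dinitrogen and passes the bicyclic adduct's geometry without stopping at a minimum.

How high is the saddle point on this path? Throughout, energies are given in electronic energy at ωB97M-V/def2-TZVP//B3LYP-D3(BJ)/def2-SVP in the gas phase and a barrier is counted from the separated molecules, unless something else is named. The calculation finds a barrier that comes to 23.6 kcal/mol above the separated molecules, in electronic energy at ωB97M-V/def2-TZVP//B3LYP-D3(BJ)/def2-SVP in the gas phase.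

Is that the only way to count the climb? A barrier needs a starting point, and the separated molecules are one choice. The complex that the two partners form is another. The same saddle point then carries a barrier that comes to 31.2 kcal/mol above the complex of the two partners, in electronic energy at ωB97M-V/def2-TZVP//B3LYP-D3(BJ)/def2-SVP in the gas phase.

How far apart do the two starting points lie?

Counted from the complex of the two partners the barrier in electronic energy at B3LYP-D3(BJ)/def2-SVP in the gas phase is 11.2 kcal/mol higher than counted from the separated molecules. One caution: in a basis of this size each partner borrows the other's basis functions once the two are close, which lowers the complex and the transition state by a few kcal/mol against the separated molecules (basis-set superposition).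

What changes when the structures stay fixed and only the method for the energy is exchanged? Each of the four levels gives a value of its own for the same saddle point, and with the saddle point and the minima on both sides kept as optimised at B3LYP-D3(BJ)/def2-SVP, the barrier in electronic energy above the separated molecules in the gas phase comes to 17.2 kcal/mol at B3LYP-D3(BJ)/def2-SVP, 23.1 kcal/mol at B3LYP-D3(BJ)/def2-TZVP, 14.8 kcal/mol at PBE0-D3(BJ)/def2-SVP and 23.6 kcal/mol at ωB97M-V/def2-TZVP.

How does each exchange look as a shift? One exchange enlarges the basis set: with B3LYP-D3(BJ)/def2-SVP as the reference, B3LYP-D3(BJ)/def2-TZVP//B3LYP-D3(BJ)/def2-SVP gives a barrier, counted from the separated molecules, that is 5.9 kcal/mol higher, in electronic energy in the gas phase. The other exchanges the functional: with B3LYP-D3(BJ)/def2-SVP as the reference, PBE0-D3(BJ)/def2-SVP//B3LYP-D3(BJ)/def2-SVP gives a barrier, counted from the separated molecules, that is 2.4 kcal/mol lower, in electronic energy in the gas phase.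

Where does the step lead, once the ring and the dinitrogen have formed?

The path has a reaction energy that comes to -100.4 kcal/mol between the minima at the two ends of the path, in electronic energy at ωB97M-V/def2-TZVP//B3LYP-D3(BJ)/def2-SVP in the gas phase. The step shows a reaction energy that comes to -97.2 kcal/mol between the minima at the two ends of the path, in electronic energy at B3LYP-D3(BJ)/def2-SVP in the gas phase.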